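The bonds to make in `Fc1c(F)c(F)c([N:2]=[N+:3]=[N-:7])c(F)c1F.CCN(C)[C:8]#[N:4]>>CCN(C)[c:8]1[n:2](-c2c(F)c(F)c(F)c(F)c2F)[n:3][n:7][n:4]1` are N2-C8 and N7-N4, and the drawing marks no bond as broken. As drawn, from left to right, this step is a 1,3-dipolar cycloaddition of an organic azide to a cyano group.

The azide is `[N-:7]=[N+:3]=[N:2]c1c(F)c(F)c(F)c(F)c1F`, a benzene ring with fluorine on five of its carbons and the azide chain on the sixth. That chain runs N2, N3, N7: N2 is the nitrogen on the ring carbon, N3 is the middle nitrogen with a formal plus charge, and N7 is the end nitrogen with a formal minus charge. Both ring carbons next to the one that bears N2 carry fluorine. The partner is `CCN(C)[C:8]#[N:4]`, a cyano group on an amine nitrogen that also bears one ethyl group and one methyl group. C8 is the cyano carbon and N4 the cyano nitrogen, with a triple bond drawn between them.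

The product is the tetrazole `CCN(C)[c:8]1[n:4][n:7][n:3][n:2]1-c1c(F)c(F)c(F)c(F)c1F`, a ring of five atoms, one carbon and four nitrogens, which runs C8, N2, N3, N7, N4 and back to C8. In that ring N2 bears the fluorinated benzene ring, and C8 bears the amine nitrogen with its ethyl and methyl groups. The product carries no formal charges. N2-N3, N3-N7 and C8-N4 are drawn as multiple bonds on the left and as ring bonds on the right.

A solvent model enters by single points alone, on the geometries optimised in the gas phase; barriers are told in electronic energy, at B3LYP-D3(BJ)/def2-SVP; barriers are heights above the separated molecules. This step has a barrier of 22.5 kcal/mol in a conductor-like polarizable continuum model of acetonitrile and one of 22.0 kcal/mol in the SMD (solvation model based on density) continuum model of acetonitrile; that makes a shift of -0.5 kcal/mol. In the class as counted, 31 steps, the median shift of the barrier is -1.6 kcal/mol; eight of ten lie between -1.9 kcal/mol and -1.2 kcal/mol; this step is one of the counted; it lies above that span. Should a further step of the class come up, its barrier in the conductor-like model of acetonitrile less 1.6 kcal/mol stands for the one in the SMD model of acetonitrile; the margin that goes with the estimate is 0.4 kcal/mol, the span's greatest distance from the median; no error of a continuum model is in that margin, only the spread of the shift. Carried out on this step, the rule gives 22.5 kcal/mol less 1.6 kcal/mol, that is 20.9 kcal/mol, while the SMD model of acetonitrile gives 22.0 kcal/mol, and that leaves 1.1 kcal/mol, outside the margin; with nothing taken off the gap would be 0.5 kcal/mol: on this step the rule does worse than leaving the barrier as it is.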